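The bonds to be made and broken are read off the reaction as drawn, `C[CH2:2][NH:3][CH:6](C)[CH2:1]C>>C/[CH:2]=[NH+:3]\[CH-:6]C.C[CH3:1]`: C1-H2 forms, while C6-C1 and C2-H2 break. The steps of its class are taken from two public data sets and computed anew: those in which the same pattern of bonds between the same elements forms, breaks and changes in order. The reactant `C[CH2:2][NH:3][CH:6](C)[CH2:1]C` is an open-chain secondary amine: N3 carries one hydrogen and two carbon substituents, C2 and C6. C2 is the methylene carbon of an ethyl group; besides N3 it bears a methyl group, H2 and a second hydrogen. C6 is a methine carbon, bearing one hydrogen, a methyl group, N3 and C1. C1 is a methylene carbon attached to C6, and it bears a methyl group and two hydrogens. C6-C1 is a carbon-carbon single bond, and C2-H2 is one of the two bonds from C2 to hydrogen. The path through the bonds from C2 to C1 runs over N3 and C6. H2 passes from C2 to C1 in the same step that severs C6-C1. At the saddle point the reacting atoms C1, H2, C2, N3 and C6 form a ring of five atoms. Two molecules result. One is ethane, `C[CH3:1]`, in which C1 bears the former H2 in place of its bond to C6. The other is `C/[CH:2]=[NH+:3]\[CH-:6]C`: C2-N3 rises to a double bond, N3 bears a formal positive charge and keeps its hydrogen, and C6 bears a formal negative charge. Electronic energies in the gas phase, barriers from the minimum at the reactant end of the path; both levels on geometries from B3LYP-D3(BJ)/def2-SVP. The barrier of this step: 76.0 kcal/mol at B3LYP/def2-SVP; 75.8 kcal/mol at B3LYP-D3(BJ)/def2-SVP; the move, -0.2 kcal/mol. Its class, 79 steps computed alike, has a median of -0.2 kcal/mol for that change, with eight of ten from -0.6 kcal/mol to +0.7 kcal/mol: this step lies inside that span. A small median move, -0.2 kcal/mol: what counts on a next step of this class computed alike is the allowance, 0.9 kcal/mol around the barrier at B3LYP/def2-SVP with the median added: it held in eight of ten or more of these steps. For this step the sum is 75.8 kcal/mol and the barrier at B3LYP-D3(BJ)/def2-SVP 75.8 kcal/mol: 0.0 kcal/mol apart, within the allowance; without the median added the miss is 0.2 kcal/mol; this step is itself among the 79 steps counted. With the geometries unchanged, a better level, ωB97M-V/def2-TZVP, gives this step a barrier of 83.9 kcal/mol.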